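A: Every bond survives this step, and start and end are drawn alike: `n1c(o[c:2](C)[c:3]1[C:1]([N:4]([CH2:7]C(=O)O)[CH2:5]c1ncccc1)=[O:6])-c1ccccc1OC(F)(F)F`

B: The moving part is C1-N4, which joins the carbonyl carbon to the nitrogen.

A: What happens here is a rotation about the carbon-nitrogen bond of a tertiary amide.

B: C1 holds the oxygen O6 and also C3 of an oxazole ring, whose neighbouring ring carbon C2 carries a methyl. The far carbon of that ring carries a phenyl ring with a trifluoromethoxy group beside the link. N4 holds C5, a methylene leading to a pyridine ring, and C7, a methylene leading to a carboxylic acid.

A: Energies and geometries stem from a neural network potential, OrbMol v2.

B: The forecaster saw the kind of step, the drawing and a short note on the start, and no number. It began from the overlap between N4 and the carbonyl at C1, which rotation had to break. It then counted what lowered the barrier: the oxazole competed for the carbonyl, and the ring with its methyl strained whichever arm sat on its side, a strain it expected the saddle point to relieve. It judged both methylene arms mildly electron-withdrawing, which trimmed the donation from N4 a little further. The acid, it reasoned, might hold a hydrogen bond to a nitrogen at the start, but the flexible arms could probably keep a similar contact at the saddle point, leaving only a small penalty. It therefore settled below its figure for a simple tertiary amide, and it pictured the axis stretching toward a single-bond value as N4 pyramidalised.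

A: What did the calculation find?

B: The scale is gas-phase electronic energy, from the starting form. The path crosses a saddle point 20.4 kcal/mol above the start. One initial conformer underlies the barrier.

A: The guess of 15.0 kcal/mol for the barrier came out 5.4 kcal/mol too low. The end minus the start comes to 0.7 kcal/mol, and the two count as level.

B: What did the axis itself do?

A: C1-N4 comes to 1.43 Å at the saddle point, against 1.36 Å in the form it leaves and 1.36 Å in the form it reaches. The guess for the axis at the transition state, 1.44 Å, proved 0.01 Å too long.

B: And the arms on N4?

A: C5 and C7 trade places: C5 is on the side of O6 in the form it leaves, C7 in the form it reaches. The torsion O6-C1-N4-C7 runs from about 170° in the form it leaves to 67° at the saddle and to about -5° in the form it reaches. In the form it leaves the torsion angle O6-C1-N4-C5 is about -5°, at the transition state -65°, in the form it reaches about -165°. At the transition state C5 and C7 straddle the carbonyl plane and lean toward O6. In the form it leaves the angle sum at N4 is 360°, at the saddle point about 340°, in the form it reaches 358°.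

B: What about the oxazole ring on C3?

A: A turn about C3-C1 comes with the motion. The departure from flat about C3-C1 is about 20° in the form it leaves, about 0° at the transition state and about 35° in the form it reaches. C1-C3 runs from 1.48 Å in the form it leaves to 1.47 Å at the saddle point and to 1.49 Å in the form it reaches.

B: Only one of the two paths over the top was computed.

A: N4-C7 turns as well on the way.

B: OrbMol v2 imitates ωB97M-V with def2-TZVPD.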